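What can be read off the drawings before any number is asked for? The hydrogen member is `C/[N:9]=[C:7](/C)[C:4](=O)[NH:8]O`, and its product is `C[N:9]1[C:4](=O)[C@:7]1(C)[NH:8]O`. The methyl member is `C/[N:9]=[C:7](/C)[C:4](=O)[N:8](C)O`, and its product is `C[N:9]1[C:4](=O)[C@@:7]1(C)[N:8](C)O`. In both reactants C4 is a carbonyl carbon bonded to C7 and to N8. C7 bears a methyl group and a double bond to N9, and N9 bears a methyl group of its own. N8 bears a hydroxyl group and one further group, which is hydrogen in one member and methyl in the other. Set reactant and product side by side: N8-C7 forms, C4-N9 forms, and N8-C4 breaks. The product holds a ring of three atoms, N9, C4 and C7, and the four reacting atoms form a ring at the transition state. The varied group therefore sits directly on an atom that takes part in two of the three changes.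

What would one make of that without a calculation? The forecaster reasoned that a methyl group on N8 would make the nitrogen a somewhat stronger donor toward C7. It also thought that the same methyl group would take up room exactly where the new bond to C7 is made. The forecaster judged that the cost of this tightness should outweigh the help from the donor strength. It expected the hydrogen member to have the lower barrier, and it expected the gap between the two to be moderate.

To test this, an energy convention has to be fixed: what follows is electronic energy at B3LYP-D3/TZVP in the gas phase wherever nothing else is named, with each barrier counted from the reactant as the data set optimised it on its own. The energies are the RGD1 data set's own, at B3LYP-D3/TZVP; the set assigned each saddle point to its reaction with a trained classifier and reports no path followed from any of them at a DFT level; bond orders and charges are ours, at B3LYP-D3(BJ)/def2-SVP on the data set's geometries.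

Which member has the lower barrier, then? The calculation gives this much: the barrier in electronic energy at B3LYP-D3/TZVP in the gas phase (above the reactant as the data set optimised it on its own) of the methyl member lies 3.6 kcal/mol below that of the hydrogen member. On the two barriers side by side: the blind forecast that the hydrogen member would have the lower barrier does not hold: the barrier in electronic energy at B3LYP-D3/TZVP in the gas phase (above the reactant as the data set optimised it on its own) for the hydrogen member, 92.5 kcal/mol, is higher than that for the methyl member, 88.9 kcal/mol. On the size of the gap: the blind forecast of 2.0 kcal/mol for the gap by which the hydrogen member would lie below the other, both barriers taken in electronic energy at B3LYP-D3/TZVP in the gas phase (above the reactant as the data set optimised it on its own), came out 5.6 kcal/mol too large.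

Does the step finish at a different energy in the two members? By the calculation, the reaction energy in electronic energy at B3LYP-D3/TZVP in the gas phase (between the molecules of the two sides, each as the data set optimised it on its own) for the hydrogen member, 31.8 kcal/mol, and that for the methyl member, 31.8 kcal/mol, are about the same.

What, then, has to be known about the saddle points themselves? A word on terms comes before that: by bond order is meant the Wiberg bond order in the IAO basis, by charge the IAO charge, at B3LYP-D3(BJ)/def2-SVP on the data set's geometries. On where the saddle point lies between the two sides, the calculation finds that the transition state is central in both members. On the other reacting atoms and on the changing bonds as a group, the calculation finds that the two members are about the same in the mean share of their change in bond order that the three forming and breaking bonds have made, the charge on C7, the charge on N9, the charge on C4 and the synchronicity, all at the transition state.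

That leaves the atom that carries the varied group. For N8 the calculation finds that the charge on N8 at the transition state of the hydrogen member, -0.20 e, is more negative than that at the transition state of the methyl member, -0.04 e.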